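In `C1CC1[N+:5](=[CH2:8])[O-:6].CO/[CH:7]=[CH:9]/C#N>>CO[C@H:7]1[CH2:8][N:5](C2CC2)[O:6][C@@H:9]1C#N` two bonds have to be made: C8-C7 forms, and O6-C9 forms as well. No drawn bond breaks outright, but C8-N5 drops to a single bond, and C7-C9 drops to a single bond as well. The step drawn here, read from left to right, is a 1,3-dipolar cycloaddition of a nitrone to an alkene.

Where do these atoms sit in the two molecules? C8 is the methylene end of `[CH2:8]=[N+:5]([O-:6])C1CC1` and O6 is its oxygen, with N5 between them carrying the cyclopropyl group. In `CO/[CH:7]=[CH:9]/C#N`, C7 bears the methoxy group and C9 bears the cyano group. In the product `CO[C@H:7]1[CH2:8][N:5](C2CC2)[O:6][C@@H:9]1C#N`, the atoms C7, C8, N5, O6 and C9 make up a five-membered ring.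

What lies between the two sides? The calculation locates a saddle point at B3LYP-D3(BJ)/def2-SVP, with the reacting atoms in a ring of five atoms, endo with the cyano group as reference. The minima on both sides were optimised at that level too, and every other level named below is a single point on those geometries. How high is the barrier at the geometry's own level, what do the other levels give, and how large is each shift between them?

What follows is electronic energy at B3LYP-D3(BJ)/def2-SVP in the gas phase, with each barrier counted from the separated molecules, wherever nothing else is named. The geometry's own level assigns this saddle point a 13.2 kcal/mol barrier at B3LYP-D3(BJ)/def2-SVP in the gas phase, in electronic energy, above the separated molecules. The first single point yields a 20.6 kcal/mol barrier at B3LYP/def2-SVP//B3LYP-D3(BJ)/def2-SVP in the gas phase, in electronic energy, above the separated molecules. The second single point yields an 18.9 kcal/mol barrier at M06-2X/6-311+G(d,p)//B3LYP-D3(BJ)/def2-SVP in the gas phase, in electronic energy, above the separated molecules. The third yields a 20.3 kcal/mol barrier at ωB97M-V/def2-TZVP//B3LYP-D3(BJ)/def2-SVP in the gas phase, in electronic energy, above the separated molecules.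

How do the two sides of the reaction lie against each other? The geometry's own level assigns the step a -19.3 kcal/mol reaction energy at B3LYP-D3(BJ)/def2-SVP in the gas phase, in electronic energy, between the separate, relaxed molecules of the two sides. The first single point yields a -12.8 kcal/mol reaction energy at B3LYP/def2-SVP//B3LYP-D3(BJ)/def2-SVP in the gas phase, in electronic energy, between the separate, relaxed molecules of the two sides. The second brings a -25.4 kcal/mol reaction energy at M06-2X/6-311+G(d,p)//B3LYP-D3(BJ)/def2-SVP in the gas phase, in electronic energy, between the separate, relaxed molecules of the two sides. The third brings a -25.6 kcal/mol reaction energy at ωB97M-V/def2-TZVP//B3LYP-D3(BJ)/def2-SVP in the gas phase, in electronic energy, between the separate, relaxed molecules of the two sides.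

How large is each shift of the barrier against the geometry's own level, taken in the same order? In electronic energy in the gas phase, the change from B3LYP-D3(BJ)/def2-SVP to B3LYP/def2-SVP//B3LYP-D3(BJ)/def2-SVP raises the barrier, counted from the separated molecules, by 7.4 kcal/mol. For the second single point, in electronic energy in the gas phase, the change from B3LYP-D3(BJ)/def2-SVP to M06-2X/6-311+G(d,p)//B3LYP-D3(BJ)/def2-SVP raises the barrier, counted from the separated molecules, by 5.7 kcal/mol. For the third, in electronic energy in the gas phase, the change from B3LYP-D3(BJ)/def2-SVP to ωB97M-V/def2-TZVP//B3LYP-D3(BJ)/def2-SVP raises the barrier, counted from the separated molecules, by 7.1 kcal/mol.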